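Let us read the board from left to right: `CS(=O)(=O)[C:5]([CH:3]=[CH2:4])=[CH2:2].C[C:9](C(=O)C(F)(F)F)=[CH2:6]>>CS(=O)(=O)[C:5]1=[CH:3][CH2:4][CH2:6][C@@:9](C)(C(=O)C(F)(F)F)[CH2:2]1`. C5 carries the methylsulfonyl group and is bonded to C3 and to the methylene end C2, and C3 is double-bonded to C4. In the second molecule, C9 carries a methyl group and the trifluoroacetyl group, and it is double-bonded to the methylene end C6. Two bonds form, C4-C6 and C2-C9, so a six-membered ring closes in the product. C3-C5 rises to a double bond. C4-C3 drops to a single bond, and so do C5-C2 and C6-C9. The step drawn here, read from left to right, is a Diels-Alder reaction.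

The saddle point and the minima on both sides were optimised at B3LYP-D3(BJ)/def2-SVP, and every other level we take up is a single point on those geometries. The shape of the saddle point is endo, with the carbonyl of the trifluoroacetyl group s-cis to the C6-C9 double bond. How high is the barrier, what does the reaction energy come to, and how far do these numbers differ from level to level?

Unless something else is named, barriers are counted from the separated molecules and given in electronic energy, in the gas phase, at B3LYP-D3(BJ)/def2-SVP. At the geometry's own level the calculation gives a barrier of 4.2 kcal/mol at B3LYP-D3(BJ)/def2-SVP in the gas phase, in electronic energy, above the separated molecules. For the step as a whole we write down a -48.0 kcal/mol reaction energy at B3LYP-D3(BJ)/def2-SVP in the gas phase, in electronic energy, between the separate, relaxed molecules of the two sides.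

We begin with the levels that keep the basis set of the optimisation. First on the board goes a barrier of 15.9 kcal/mol at B3LYP/def2-SVP//B3LYP-D3(BJ)/def2-SVP in the gas phase, in electronic energy, above the separated molecules. Beside it stands a -38.0 kcal/mol reaction energy at B3LYP/def2-SVP//B3LYP-D3(BJ)/def2-SVP in the gas phase, in electronic energy, between the separate, relaxed molecules of the two sides. Set against B3LYP-D3(BJ)/def2-SVP, B3LYP/def2-SVP//B3LYP-D3(BJ)/def2-SVP raises the barrier, counted from the separated molecules, by 11.7 kcal/mol; both barriers are in electronic energy in the gas phase.

The next entry is a barrier of 8.5 kcal/mol at ωB97X-D/def2-SVP//B3LYP-D3(BJ)/def2-SVP in the gas phase, in electronic energy, above the separated molecules. The step here has a -56.2 kcal/mol reaction energy at ωB97X-D/def2-SVP//B3LYP-D3(BJ)/def2-SVP in the gas phase, in electronic energy, between the separate, relaxed molecules of the two sides. Set against B3LYP-D3(BJ)/def2-SVP, ωB97X-D/def2-SVP//B3LYP-D3(BJ)/def2-SVP raises the barrier, counted from the separated molecules, by 4.3 kcal/mol; both barriers are in electronic energy in the gas phase.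

Now we hold the functional of the optimisation and change the basis set. One choice brings a barrier of 3.6 kcal/mol at B3LYP-D3(BJ)/6-31G(d)//B3LYP-D3(BJ)/def2-SVP in the gas phase, in electronic energy, above the separated molecules. With it goes a -47.8 kcal/mol reaction energy at B3LYP-D3(BJ)/6-31G(d)//B3LYP-D3(BJ)/def2-SVP in the gas phase, in electronic energy, between the separate, relaxed molecules of the two sides. Set against B3LYP-D3(BJ)/def2-SVP, B3LYP-D3(BJ)/6-31G(d)//B3LYP-D3(BJ)/def2-SVP moves the barrier, counted from the separated molecules, by 0.6 kcal/mol: the two values count as about the same; both barriers are in electronic energy in the gas phase.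

The other choice brings a barrier of 10.3 kcal/mol at B3LYP-D3(BJ)/def2-TZVP//B3LYP-D3(BJ)/def2-SVP in the gas phase, in electronic energy, above the separated molecules. Its partner on the board is a -39.0 kcal/mol reaction energy at B3LYP-D3(BJ)/def2-TZVP//B3LYP-D3(BJ)/def2-SVP in the gas phase, in electronic energy, between the separate, relaxed molecules of the two sides. Set against B3LYP-D3(BJ)/def2-SVP, B3LYP-D3(BJ)/def2-TZVP//B3LYP-D3(BJ)/def2-SVP raises the barrier, counted from the separated molecules, by 6.1 kcal/mol; both barriers are in electronic energy in the gas phase.

One level remains on our list, and it changes functional and basis set at once. There we find a barrier of 13.1 kcal/mol at M06-2X/def2-TZVP//B3LYP-D3(BJ)/def2-SVP in the gas phase, in electronic energy, above the separated molecules. The step carries a -46.1 kcal/mol reaction energy at M06-2X/def2-TZVP//B3LYP-D3(BJ)/def2-SVP in the gas phase, in electronic energy, between the separate, relaxed molecules of the two sides. Set against B3LYP-D3(BJ)/def2-SVP, M06-2X/def2-TZVP//B3LYP-D3(BJ)/def2-SVP raises the barrier, counted from the separated molecules, by 8.9 kcal/mol; both barriers are in electronic energy in the gas phase.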